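A: Take the step as drawn: `CCO/[C:8](=[CH:5]\COC[CH:2]=[CH2:6])[CH:3]=[CH2:4]>>CCO[C:8]1=[CH:3][CH2:4][CH2:6][C@H:2]2COC[C@@H:5]21`. An ethoxy group sits on C8, which is double-bonded to C5 and also carries the vinyl unit C3-C4. C5 bears a methylene group that leads through an oxygen and a second methylene group to C2, and C2 is double-bonded to the terminal carbon C6.

B: Which bonds change?

A: C5-C2 and C4-C6 are the two new bonds. C8-C3 rises to a double bond, while C5-C8, C3-C4 and C2-C6 each drop to a single bond. The product has a six-membered carbon ring fused to a five-membered ring that holds the oxygen.

B: What kind of step is that?

A: The step drawn here, read from left to right, is an intramolecular Diels-Alder reaction.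

B: And the ring fusion at the saddle point?

A: It is trans.

B: Now the barrier. How high is it, in which kind of energy, and counted from where?

A: The level is ωB97M-V/def2-TZVP//B3LYP-D3(BJ)/def2-SVP in the gas phase, the energies are given in electronic energy and a barrier is counted from the reactant at its lowest located minimum, unless something else is named. On that footing the step has a barrier of 27.5 kcal/mol at ωB97M-V/def2-TZVP//B3LYP-D3(BJ)/def2-SVP in the gas phase, in electronic energy, above the reactant at its lowest located minimum.

B: What happens when zero-point energy comes in?

A: The calculation then finds a barrier of 28.2 kcal/mol at ωB97M-V/def2-TZVP//B3LYP-D3(BJ)/def2-SVP in the gas phase, in electronic energy with zero-point energy, above the reactant at its lowest located minimum.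

B: And in enthalpy?

A: There the step shows a barrier of 27.0 kcal/mol at ωB97M-V/def2-TZVP//B3LYP-D3(BJ)/def2-SVP in the gas phase, in enthalpy, above the reactant at its lowest located minimum.

B: What does the free energy of activation stand for?

A: It is the difference between the transition state and the reactant, the quantity that governs the rate constant of the step.

B: What is its value?

A: The step has a barrier of 30.6 kcal/mol at ωB97M-V/def2-TZVP//B3LYP-D3(BJ)/def2-SVP in the gas phase, in free energy (harmonic, 1 atm), above the reactant at its lowest located minimum.

B: How do the low modes enter?

A: Treating them separately brings a barrier of 29.8 kcal/mol at ωB97M-V/def2-TZVP//B3LYP-D3(BJ)/def2-SVP in the gas phase, in free energy (low modes after Grimme, 1 atm), above the reactant at its lowest located minimum.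

B: And the standard state?

A: The harmonic treatment at the other standard state gives a barrier of 30.6 kcal/mol at ωB97M-V/def2-TZVP//B3LYP-D3(BJ)/def2-SVP in the gas phase, in free energy (harmonic, 1 M), above the reactant at its lowest located minimum. The low-mode treatment there gives a barrier of 29.8 kcal/mol at ωB97M-V/def2-TZVP//B3LYP-D3(BJ)/def2-SVP in the gas phase, in free energy (low modes after Grimme, 1 M), above the reactant at its lowest located minimum.

B: Each of these starts from the reactant at its lowest located minimum. Does the path itself offer another starting point?

A: Its reactant end is a starting point of its own, and from there the step has a barrier of 24.5 kcal/mol at ωB97M-V/def2-TZVP//B3LYP-D3(BJ)/def2-SVP in the gas phase, in electronic energy, above the minimum at the reactant end of the path.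

B: Where does the step lead?

A: The step has a reaction energy of -41.9 kcal/mol at ωB97M-V/def2-TZVP//B3LYP-D3(BJ)/def2-SVP in the gas phase, in electronic energy, between the minima at the two ends of the path. The calculation also finds a reaction energy of -38.6 kcal/mol at B3LYP-D3(BJ)/def2-SVP in the gas phase, in electronic energy, between the minima at the two ends of the path.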